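The bonds to make and break in `[H]/N=[C:3](/CC(=O)C=C)[N+:2]#[C-:9]>>[H]/N=[C:3](/CC(=O)C=C)[C:9]#[N:2]`: C3-C9 forms, C3-N2 breaks. The bonds that change in this step: a carbon-carbon bond forms and a carbon-nitrogen bond breaks; the members of its class, steps that start from one molecule, drawn from a public data set and recomputed here, share this pattern. Of a structure only the changing bonds, and which of them have an atom in common, decide on membership; 10 non-hydrogen atoms is the largest member's size.

Reactant: `[H]/N=[C:3](/CC(=O)C=C)[N+:2]#[C-:9]`, an isocyanide, a neutral open chain. C3 is an imine carbon. It carries a double bond to a nitrogen that bears one hydrogen, a single bond to a methylene carbon, and a single bond to N2 of the isocyano group. That methylene carbon leads on to a ketone carbonyl, and the carbonyl carbon also carries a vinyl group. Within the isocyano group, N2 and C9 share a triple bond, with a formal positive charge on N2 and a formal negative charge on C9. C9 has no other neighbour. At the saddle point C3, N2 and C9 form a ring of three atoms. The product, `[H]/N=[C:3](\[C:9]#[N:2])CC(=O)C=C`, is a nitrile: the new bond is C3-C9, C3 now bears a cyano group through C9, N2 is the terminal atom, bonded to C9 alone, and both formal charges are gone. Reactant and product share one formula, so this is an isomerisation of a single molecule.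

The geometries come from B3LYP-D3(BJ)/def2-SVP; the barriers, electronic energies in the gas phase, count from the minimum at the reactant end of the path. 33.6 kcal/mol at M06-2X/def2-TZVP, 32.9 kcal/mol at ωB97M-V/def2-TZVP: this step's barrier moves by -0.7 kcal/mol between the two. For that change the class's median is -0.4 kcal/mol over 155 steps computed alike; eight of ten lie between -1.3 kcal/mol and +1.2 kcal/mol; this step lies inside that span. In the median the class hardly moves, by -0.4 kcal/mol: what matters is the allowance; what carries over to a next step computed alike is the barrier at M06-2X/def2-TZVP plus the class's median, with an allowance of 1.6 kcal/mol, as an estimate of the barrier at ωB97M-V/def2-TZVP: in the class itself that held for eight of ten or more of the steps. On this step itself the barrier at M06-2X/def2-TZVP lies 0.7 kcal/mol from the one at ωB97M-V/def2-TZVP; the median added brings it to 33.2 kcal/mol, 0.3 kcal/mol away: within the allowance. The 155 steps counted include this step.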